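`CO[C:5](C)=[C:1]=O.COC(OC)[CH:8]=[O:3]`

I read the drawing first. C5 carries a methoxy group and a methyl group. C5 is double-bonded to C1. C1 carries the ketene oxygen. That is the ketene `CO[C:5](C)=[C:1]=O`. The other molecule is the aldehyde `COC([CH:8]=[O:3])OC`. Its carbon C8 is double-bonded to O3 and bears one hydrogen. Next to C8 sits a carbon with two methoxy groups, the acetal carbon.

Now I commit to the bonds. C5-C8 forms. C1-O3 forms. C5-C1 drops to a single bond. C8-O3 drops to a single bond. C5, C1, O3 and C8 end up linked in a ring. The product `COC(OC)[C@H:8]1[O:3][C:1](=O)[C@:5]1(C)OC` is a four-membered lactone. C5 keeps its methyl and methoxy groups. C8 keeps the acetal carbon.

What should happen on the way there? I start from the forecaster's reasoning. The forecaster reasoned that C1 would be the most electrophilic site. It reasoned that O3 would be the most available nucleophile. The forecaster expected C1-O3 to change before C5-C8. The forecaster thought that the methoxy group on C5 should then make C5 a good nucleophile for the closure onto C8, but that reason is mistaken: a methoxy group donates to the far carbon of a double bond, and it is the ketene oxygen that makes C5 nucleophilic. The forecaster pictured one transition state and a path in two stages. The forecaster judged that this transition state would be central. The forecaster reasoned that the acetal would make O3 a weaker nucleophile. It thought that the two groups on C5 would hamper the ring closure. The forecaster expected both effects to raise the barrier.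

Now I turn to the calculation and walk the path from the reactant end. Two conventions come first. The level is B3LYP-D3(BJ)/def2-SVP in the gas phase and the energies are given in electronic energy, unless something else is named; a barrier is counted from the complex of the two partners. By bond order is meant the Wiberg bond order in the IAO basis, by charge the IAO charge.

Near the reactant end I look at the two new contacts, C5-C8 and C1-O3. In the calculation, at 1% of the stretch of the path in which the bonds change the electronic energy at B3LYP-D3(BJ)/def2-SVP in the gas phase is 12.2 kcal/mol above the complex of the two partners, with C5-C8 at 2.57 Å (bond order 0.08), C1-O3 at 2.50 Å (0.05).

Next I go to the top of the climb. Where does it lie? On the computed path, the transition state comes at 25% of the stretch of the path in which the bonds change. As for its position, the blind forecast that the transition state would be central does not hold: judged by how far the bond changes have come, the transition state is early.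

How high is it? The calculation gives an 18.9 kcal/mol barrier in electronic energy above the complex of the two partners at B3LYP-D3(BJ)/def2-SVP in the gas phase. Beside it stands a 20.7 kcal/mol barrier in electronic energy above the complex of the two partners at ωB97M-V/def2-TZVP//B3LYP-D3(BJ)/def2-SVP in the gas phase. On the height of the climb, the blind forecast of 28.0 kcal/mol for the barrier in electronic energy above the complex of the two partners at B3LYP-D3(BJ)/def2-SVP in the gas phase lies 9.1 kcal/mol over the calculated value.

I move past the saddle point and look at the same two contacts again. Along the computed path, at 51% of the stretch of the path in which the bonds change the electronic energy at B3LYP-D3(BJ)/def2-SVP in the gas phase is 3.0 kcal/mol above the complex of the two partners, with C5-C8 at 1.95 Å (bond order 0.63), C1-O3 at 1.58 Å (0.74).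

The shape of the path is my next question. The blind forecast that the path would run in two stages does not hold: along the path the bonds change in one stage.

One question remains: how do the two new bonds compare in their timing? I take each bond on its own. C5-C8 reaches half of its change at 38% of the stretch of the path in which the bonds change, and C1-O3 reaches half of its change at 39% of that stretch. The blind forecast that C1-O3 would change before C5-C8 along the path stays open: the calculation does not settle it.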